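`C[C:2](C)=[CH:7]F.Clc1ccc([C:10](=[O:9])[O:4][OH:5])cc1>>C[C:2]1(C)[C@H:7](F)[O:5]1.Clc1ccc([C:10]([OH:9])=[O:4])cc1`

`C[C:2](C)=[CH:7]F.N#Cc1ccc([C:10](=[O:9])[O:4][OH:5])cc1>>C[C:2]1(C)[C@@H:7](F)[O:5]1.N#Cc1ccc([C:10]([OH:9])=[O:4])cc1`

Read from left to right, both reactions drawn here are of one class: each is an epoxidation of an alkene by a peracid (the Prilezhaev reaction).

Same in both: the alkene, where C2 carries two methyl groups and is double-bonded to C7, which carries one fluorine and one hydrogen. Same too is the working end of the peracid: C10 has a doubly bonded O9 and a singly bonded O4, O4 is joined to O5, and O5 carries H5. In the 4-chlorophenyl member and the 4-cyanophenyl member alike, O5 is the oxygen handed to the alkene. Three bonds form: C2-O5, C7-O5 and H5-O9. Two break: O5-O4 and O5-H5. C2-C7 drops to a single bond. On the peracid side, O4-C10 rises to a double bond and C10-O9 drops to a single bond, so the two oxygens on C10 trade roles.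

What differs is one group, the aryl group on C10. The 4-chlorophenyl member has a benzene ring with chlorine on the ring carbon para to C10; the 4-cyanophenyl member has a cyano group on that ring carbon. This substituent stands on no atom that forms or breaks a bond, and next to none: the ring lies between it and C10.

The alkene ends as an epoxide, a three-membered ring. O5 bridges C2 and C7 in it. The peracid ends as the carboxylic acid with its aryl group unchanged, the former H5 on O9.

The zero of both barriers is the separated molecules; no structure is optimised anew for either level: the geometries are those of B3LYP-D3(BJ)/def2-SVP; the kind of energy and the medium stay the same throughout: electronic energy, in the gas phase; at 1.0 kcal/mol or less a gap counts as too close to call.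

At B3LYP-D3(BJ)/def2-SVP the calculation gives 9.4 kcal/mol for the 4-chlorophenyl member and 7.8 kcal/mol for the 4-cyanophenyl member: the two lie 1.6 kcal/mol apart, and the 4-cyanophenyl member has the lower barrier.

At B3LYP-D3(BJ)/def2-TZVP, the 4-chlorophenyl member has a barrier of 11.1 kcal/mol and the 4-cyanophenyl member one of 10.1 kcal/mol: 1.0 kcal/mol apart, and so too close to call.

With the change of level the 4-chlorophenyl member's barrier moves by +1.7 kcal/mol and the 4-cyanophenyl member's by +2.3 kcal/mol; with its sign, as the 4-cyanophenyl member's barrier less the 4-chlorophenyl member's, the gap reads -1.6 kcal/mol and then -1.0 kcal/mol: a move of 0.6 kcal/mol.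

Over 551 counted pairs, made of 404 reactions of this class, by size, the median move is 1.8 kcal/mol for a barrier and 0.5 kcal/mol for a gap, and eight gaps of ten move by 1.0 kcal/mol or less; of the 390 pairs whose gap is called at B3LYP-D3(BJ)/def2-SVP, the order is kept at B3LYP-D3(BJ)/def2-TZVP by 355, turned round by none and too close to call for 35; the count holds this pair too.

With a further pair of the class in view, the estimate of the gap at B3LYP-D3(BJ)/def2-TZVP is the gap at B3LYP-D3(BJ)/def2-SVP, to within 1.0 kcal/mol in eight cases of ten; the barriers themselves move at least twice as far: 1.8 kcal/mol in the median against 0.5 kcal/mol; what is counted is how the change of level carries through a pair, not the error of either level.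

This pair's gap moves by 0.6 kcal/mol, within the 1.0 kcal/mol that eight of ten keep; and the order that is called at B3LYP-D3(BJ)/def2-SVP cannot be called at B3LYP-D3(BJ)/def2-TZVP.

How often such an estimate holds was counted on some computed cases of the class; for further cases it may hold less often.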